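`[Pd+:6](<-[OH:2][B-:3](O)([c:5]1cccs1)O)([c:1]1c(-c2cc(-c3cnn(c3)C3CCNCC3)on2)ccs1)<-[P:4](c1ccccc1)(c1ccccc1)c1ccccc1`

One thienyl ring sits on Pd6 through C1, and the other sits on B3 through C5. The step is drawn here: `[Pd+:6](<-[OH:2][B-:3](O)([c:5]1cccs1)O)([c:1]1c(-c2cc(-c3cnn(c3)C3CCNCC3)on2)ccs1)<-[P:4](c1ccccc1)(c1ccccc1)c1ccccc1>>[Pd:6](<-[P:4](c1ccccc1)(c1ccccc1)c1ccccc1)([c:5]1sccc1)([c:1]1sccc1-c1noc(-c2cnn(c2)C2CCNCC2)c1)<-[OH:2][B:3](O)O`. What happens here is the transmetalation of an aryl boronate to palladium. The hydroxyl oxygen O2 links Pd6 to B3, and B3 also holds two hydroxyl groups. P4 belongs to triphenylphosphine. The ring on C1 carries an isoxazole ring on its neighbouring carbon, followed by a pyrazole ring and then a piperidine ring. The drawing leaves it out, but C5 bridges B3 and Pd6 from the start. Pd6-C5 forms and C5-B3 breaks. Both geometries and energies were computed with OrbMol v2, a neural network potential.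

The forecaster read the start as a charge-separated zwitterion, with a cationic palladium facing a tetrahedral boronate, an arrangement the gas phase stabilised poorly. In the forecaster's view, moving C5 from B3 to Pd6 cancelled that separation and left neutral, trigonal boric acid weakly held through O2, and the step therefore looked clearly downhill. Two things seemed to limit the gain: the new carbon would sit opposite the strongly donating phosphine, and O2 would stay opposite C1 with a weak bond to palladium. The forecaster took the migrating ring to be electron-rich, with C5 already leaning on Pd6 through its pi face, and the ring of Pd6, O2, B3 and C5 to be preorganized around an already long, polarized bond between boron and carbon. Little reorganization seemed necessary, which pointed to a small barrier, spent mostly on rotating the ring from pi contact toward sigma bonding while boron began to flatten. The isoxazole substituent and the phenyl groups were counted as slight strain that left this picture intact. An exothermic step also suggested a saddle point early to middling along the path, with C5 already near contact with Pd6 and C5-B3 only partly stretched.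

The calculation then followed the path from the outset over the top to the finish. The potential imitates ωB97M-V/def2-TZVPD. Its energies come next. The scale is gas-phase electronic energy, from the starting form. The step passes over a barrier of 9.3 kcal/mol. The path started from one starting conformer. On the barrier the forecaster named 7.0 kcal/mol, which is 2.3 kcal/mol too low. The second minimum sits 2.9 kcal/mol below the first, leaving 12.2 kcal/mol for the reverse step. For end minus start the guess stood at -15.0 kcal/mol, 12.1 kcal/mol too low.

The geometry follows the same path. At the outset Pd6-C5 is 2.33 Å, at the top 2.13 Å, at the finish 2.03 Å. For the forming bond at the transition state the forecast stood at 2.25 Å, 0.12 Å too long. C5-B3 is 1.65 Å at the outset and 2.01 Å at the top. For the breaking bond at the saddle point the guess was 1.88 Å, 0.13 Å too short. At the top B3-O2 is 1.47 Å; it is 1.54 Å at the outset and 1.40 Å at the finish. The angle C1-Pd6-C5 runs from 107° at the outset to 93° at the top and to 86° at the finish. At the top the four atoms on Pd6 pair off, C5 across from P4 and O2 across from C1. Pd6-P4 goes from 2.26 Å through 2.30 Å at the top to 2.36 Å, and Pd6-C1 is 1.97 Å at the outset, 1.97 Å at the top and 1.96 Å at the finish. No further arrangement of the groups round palladium was computed.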